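`[CoH:4]<-1(<-[P:5](c2ccccc2)(C)C)(<-[CH2:3]=[CH:1]1CNC(N/N=C1/c2c(N(C1=O)C)ccc(c2)OC(F)(F)F)=S)(<-[C-]#[O+])<-[C-]#[O+]`

Start with what stays put on both sides: C1 carries a methylene that leads into a thiosemicarbazone tail, and that tail ends in an isatin ring system with a methyl group on its ring nitrogen and a trifluoromethoxy group on its benzene ring. None of that tail changes its connections, which is handy: I can park it and look only at the metal end. Here is the step: `[CoH:4]<-1(<-[P:5](c2ccccc2)(C)C)(<-[CH2:3]=[CH:1]1CNC(N/N=C1/c2c(N(C1=O)C)ccc(c2)OC(F)(F)F)=S)(<-[C-]#[O+])<-[C-]#[O+]>>[Co:4](<-[C-]#[O+])([C@H:1]([CH3:3])CNC(=S)N/N=C1\C(N(c2ccc(cc12)OC(F)(F)F)C)=O)(<-[C-]#[O+])<-[P:5](C)(c1ccccc1)C`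

What happens here is a hydride shift from cobalt to the end carbon of a bound alkene. The ligands of Co4 at the start include dimethylphenylphosphine and two carbon monoxide ligands. Next to those, Co4 holds H4 as a hydride and grips the alkene C1-C3 side-on, with C3 as the bare terminal carbon and C1 as the carbon bearing the tail. On the other side of the step, C3 has become a methyl group and C1 is an alkyl carbon on Co4, drawn as a stereocentre with one hydrogen, the methyl group and the tail around it. Which atoms actually do the work? C3-H4 forms, and Co4-H4 and Co4-C3 pass into an agostic contact. Does the product drawing tell the whole story at the metal? The drawing omits it, but at the end H4 and C3 are still held by Co4, an agostic contact.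

Both geometries and energies were computed with OrbMol v2, which is a neural network potential; OrbMol v2 was fitted to ωB97M-V/def2-TZVPD, and a small network trained at this level on similar steps corrected geometries and energies alike.

Now the questions a drawing cannot settle. How does the alkene sit against the hydride before anything moves? The alkene starts lined up with the bond from Co4 to H4. Where is the phosphine relative to the travelling hydrogen? At the start P5 stands beside H4 on Co4, and at the end it still stands beside H4. Were other ligand layouts tried? One arrangement of the ligands was computed. Could another part of the molecule have reacted instead? No other reactive group of the molecule was examined. What spin state are we on? The complex was computed as a singlet throughout.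

The earlier and later steps of the cycle were not computed.

Now the geometry, starting with the hydrogen in transit. Co4-H4 goes from 1.49 Å in the reactant form to 1.50 Å at the transition state and to 1.74 Å in the product form. At the saddle point C3-H4 is 1.62 Å, in the product form 1.17 Å. What about the carbons on the metal? Co4-C3 is 2.11 Å in the transition structure, against 2.15 Å in the reactant form and 2.19 Å in the product form. Co4-C1 is 2.06 Å at the saddle point and 1.96 Å in the product form. At the transition state C1-C3 stands at 1.40 Å; it is 1.37 Å in the reactant form and 1.50 Å in the product form. The phosphine gets a line too: Co4-P5 goes from 2.15 Å through 2.20 Å in the transition structure to 2.21 Å. What shape does the hydrogen transfer take at the top? At the saddle point the angle C1-Co4-H4 comes to 88°, and at the saddle point the angle Co4-H4-C3 comes to 85°.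

Numbers mean gas-phase electronic energy, measured from the starting form.

The step has a 4.1 kcal/mol barrier.

The barrier is that of one initial conformer.

The end lies 6.0 kcal/mol below the start, which leaves a return barrier of 10.1 kcal/mol. One last note to self about these energies: the electronic energies hold no zero-point energy, and a hydrogen moves in this step.

The calculation did not choose which carbon ends on cobalt; the drawing set it.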